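The bonds that have to be made and broken are read from the labelled drawing `COC(C[C@@:9](C)([CH3:2])[S@@:5](C)=[O:4])OC>>COC(C[C:9](C)=[CH2:2])OC.C[S:5][OH:4]`. As drawn, from left to right, this step is a sulfoxide syn elimination. One bond forms, H2-O4, and two break, H2-C2 and C9-S5. The reactant is a sulfoxide in which S5 carries a methyl group, O4 and C9. Besides S5, C9 carries three carbons: C2, which is a methyl carbon, another methyl group, and a methylene group that leads to a carbon bearing two methoxy groups. H2 is one of the three hydrogens on C2, and it passes from C2 to O4. C2 and C9 are neighbours, and C2-C9 rises to a double bond, while S5-O4 drops to a single bond. One product is an alkene, with C2 as its terminal methylene and C9 bearing the other methyl group and the methylene group with its dimethoxy carbon. The other product is a sulfenic acid, in which S5 is bonded to its methyl group and to O4, and O4 is bonded to the former H2. The barriers told here are electronic energies, all at B3LYP-D3(BJ)/def2-SVP; each barrier stands above the reactant at its lowest located minimum; every structure stays as optimised in the gas phase; a solvent model changes the energy alone. The barrier of this step is 22.9 kcal/mol in the gas phase, 23.5 kcal/mol in a conductor-like polarizable continuum model of toluene: a change of +0.6 kcal/mol. Among the steps counted for the class, 106 in all, the barrier shifts by a median of +1.1 kcal/mol, in eight of ten steps by +0.4 kcal/mol to +1.6 kcal/mol; this step belongs to those counted and lies within that span. Where a further step of this class comes in, its barrier in the gas phase plus 1.1 kcal/mol stands for the one in the conductor-like model of toluene; the margin on that is 0.7 kcal/mol, the span's greatest distance from the median; the margin is on the shift alone, not on how true the continuum model is; at 0.7 kcal/mol the margin is over half of the median's 1.1 kcal/mol: the rule says which way the barrier shifts rather than how far. For the step at hand, 22.9 kcal/mol plus 1.1 kcal/mol gives 24.0 kcal/mol, and the calculation in the conductor-like model of toluene has 23.5 kcal/mol, and that leaves 0.5 kcal/mol, inside the margin; the barrier in the gas phase, left as it is, lies 0.6 kcal/mol from the value computed in the conductor-like model of toluene. With the geometries unchanged, a better level, ωB97M-V/def2-TZVP, gives this step a gas-phase barrier of 33.3 kcal/mol.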